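Let us put the step on the board: `CO[B:4](OC)[CH2:5]/[CH:6]=[CH:3]/c1ccc(Br)cc1>>CO[B:4](OC)[C@H:3](c1ccc(Br)cc1)[CH:6]=[CH2:5]`. On the left, B4 carries two methoxy groups and sits on C5, a methylene end. C6 stands next to C5 and is drawn double to C3, which carries a bromophenyl ring. On the right, B4 sits on C3, and C5 has become the terminal carbon of the alkene. We read off that B4-C5 breaks and B4-C3 forms. C6-C3 drops to a single bond, and C5-C6 rises to a double bond.

The step drawn here, read from left to right, is a 1,3-borotropic shift of an allylboron compound.

Before any number, we can ask what the structures alone suggest. The forecaster pictured boron sliding along the allyl unit, bound partly to both ends at once. The forecaster reasoned that the oxygen lone pairs would feed the empty p orbital on boron and leave it a poor acceptor. It concluded that this passage should be costly. A benzylic C3 should help somewhat, in the forecaster's view. For the two ends of the step, the forecaster reasoned that the product would lose the styrene conjugation and a substituent on the alkene. It expected the benzylic carbon-boron bond to recover only part of that, so the shift should cost energy overall.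

Now we fix our terms: energies are given in electronic energy at ωB97M-V/def2-TZVP//B3LYP-D3(BJ)/def2-SVP in the gas phase, unless something else is named, and a barrier is counted from the reactant at its lowest located minimum. The calculation gives a barrier of 42.0 kcal/mol in electronic energy above the reactant at its lowest located minimum at ωB97M-V/def2-TZVP//B3LYP-D3(BJ)/def2-SVP in the gas phase. On the height of this climb, the blind forecast of 38.0 kcal/mol for the barrier in electronic energy above the reactant at its lowest located minimum at ωB97M-V/def2-TZVP//B3LYP-D3(BJ)/def2-SVP in the gas phase lies 4.0 kcal/mol under the calculated value.

We now walk through the kinds of energy. With the vibrational ground state included, we have a barrier of 40.8 kcal/mol in electronic energy with zero-point energy above the reactant at its lowest located minimum at ωB97M-V/def2-TZVP//B3LYP-D3(BJ)/def2-SVP in the gas phase. Enthalpy brings us to a barrier of 40.3 kcal/mol in enthalpy above the reactant at its lowest located minimum at ωB97M-V/def2-TZVP//B3LYP-D3(BJ)/def2-SVP in the gas phase. The harmonic treatment yields a barrier of 43.1 kcal/mol in free energy (harmonic, 1 atm) above the reactant at its lowest located minimum at ωB97M-V/def2-TZVP//B3LYP-D3(BJ)/def2-SVP in the gas phase.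

The treatment of low modes after Grimme gives each vibration an entropy between that of a harmonic oscillator and that of a free rotor, closer to the rotor the softer the vibration, and it leaves zero-point energy and enthalpy harmonic. With it we write a barrier of 42.1 kcal/mol in free energy (low modes after Grimme, 1 atm) above the reactant at its lowest located minimum at ωB97M-V/def2-TZVP//B3LYP-D3(BJ)/def2-SVP in the gas phase. Changing the standard state gives us a barrier of 42.1 kcal/mol in free energy (low modes after Grimme, 1 M) above the reactant at its lowest located minimum at ωB97M-V/def2-TZVP//B3LYP-D3(BJ)/def2-SVP in the gas phase.

Now we hold the geometries still and change the method. Keeping the structures of the saddle point and of the minima on both sides as B3LYP-D3(BJ)/def2-SVP gave them, the barrier in electronic energy above the reactant at its lowest located minimum in the gas phase is 43.6 kcal/mol at B3LYP-D3(BJ)/def2-SVP, 47.4 kcal/mol at B3LYP/6-31G(d), 39.9 kcal/mol at M06-2X/6-31G(d), 42.7 kcal/mol at ωB97X-D/def2-TZVP and 42.0 kcal/mol at ωB97M-V/def2-TZVP.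

Last, we surround the molecule with a continuum. Going from the gas phase to a conductor-like polarizable continuum model of acetonitrile at B3LYP-D3(BJ)/def2-SVP, in electronic energy, lowers the barrier, counted from the reactant at its lowest located minimum, by 1.6 kcal/mol. We turn to the other solvent: going from the gas phase to a conductor-like polarizable continuum model of toluene at B3LYP-D3(BJ)/def2-SVP, in electronic energy, moves the barrier, counted from the reactant at its lowest located minimum, by 0.8 kcal/mol, which counts as about the same.

Where does the step lead? The path closes with a 3.9 kcal/mol reaction energy in electronic energy between the minima at the two ends of the path at ωB97M-V/def2-TZVP//B3LYP-D3(BJ)/def2-SVP in the gas phase. We then write down a 3.6 kcal/mol reaction energy in electronic energy between the separate, relaxed molecules of the two sides at ωB97M-V/def2-TZVP//B3LYP-D3(BJ)/def2-SVP in the gas phase. The blind forecast of 5.0 kcal/mol for the reaction energy in electronic energy between the separate, relaxed molecules of the two sides at ωB97M-V/def2-TZVP//B3LYP-D3(BJ)/def2-SVP in the gas phase lies 1.4 kcal/mol over the calculated value and counts as a hit.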